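Look at what sits at the reacting atoms in the drawing: `C[N+:7](=[CH2:2])[B-:5](F)(F)[CH2:9]/[CH:3]=[CH:6]/C>>C[N:7]([CH2:2][C@@H:6](C)[CH:3]=[CH2:9])[B:5](F)F`. The step drawn here, read from left to right, is a transfer of the allyl group from boron to the imine carbon within the adduct of an allylborane with an imine, over a ring of six, giving an aminoborane. On the left, N7 carries a methyl group, a double bond to the methylene carbon C2, a single bond to B5 and a formal plus charge. B5 carries two fluorines and a formal minus charge, and its fourth bond goes to the methylene carbon C9. C9 is joined to C3, and C3 and C6 share a double bond, drawn trans, with a methyl group on C6 and one hydrogen each on C3 and C6. Now the changes. C6-C2 forms, and C9-B5 breaks. C3-C9 rises to a double bond, while C6-C3 and N7-C2 each drop to a single bond. On the right, C2 is a methylene carbon between N7 and C6. C6 is a stereocentre carrying a hydrogen, a methyl group, C2 and a vinyl group made of C3 and C9. Boron is three-coordinate, and neither N7 nor B5 bears a formal charge. The transition state is a boat.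

As its zero a barrier has the reactant at its lowest located minimum; one level serves throughout, B3LYP-D3(BJ)/def2-SVP, and the energies are electronic; the structures are the gas-phase ones throughout, and a solvent model is laid on them in single-point calculations. For this step a barrier of 11.5 kcal/mol in the gas phase stands beside one of 14.2 kcal/mol in a conductor-like polarizable continuum model of acetonitrile: a change of +2.7 kcal/mol. With 81 steps of this class counted, eight of ten shifts lie from +0.9 kcal/mol to +3.2 kcal/mol, around a median of +2.1 kcal/mol; this step is one of the counted; it lies within that span. If a further step of this class is in question, the estimate of the barrier in the conductor-like model of acetonitrile is the value in the gas phase plus 2.1 kcal/mol, in most cases within 1.2 kcal/mol, the span's greatest distance from the median; such a margin leaves the continuum model's own error aside; more than half of the median shift is margin here (1.2 kcal/mol of 2.1 kcal/mol): the direction carries to a further step, the size much less so. This step's barrier by the rule is 11.5 kcal/mol plus 2.1 kcal/mol, which is 13.6 kcal/mol, while the conductor-like model of acetonitrile gives 14.2 kcal/mol, and that leaves 0.6 kcal/mol, inside the margin; the barrier in the gas phase, left as it is, lies 2.7 kcal/mol from the value computed in the conductor-like model of acetonitrile.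

How often such an estimate holds was counted on some computed cases of the class; for further cases it may hold less often.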